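Question: from the drawn structures alone, how high is the barrier of `C[CH:5]([CH3:9])[C@@H:1](N)[CH:3]=O>>C/[CH:5]=[CH:1]\N.O=[CH:3][CH3:9]`, how long are the two breaking bonds at the saddle point, and where does the saddle point lie between the two sides?

The forecaster could see the reactant `C[CH:5]([CH3:9])[C@@H:1](N)[CH:3]=O`, the two products `C/[CH:5]=[CH:1]\N` and `O=[CH:3][CH3:9]`, and the list of bonds that change; it could see no energy, no distance and no bond order. The structures themselves say this much. In the reactant C1 bears the amino group and is bonded to the aldehyde carbon C3 and to C5, and C5 bears the methyl carbon C9. C1-C3 breaks, C5-C9 breaks, and C9-C3 forms. C1-C5 rises to a double bond. The four reacting atoms C1, C3, C9 and C5 make up a ring of four.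

The forecaster reasoned that a methyl carbon held between two centres in such a ring would have poor overlap with both. It reasoned that the loss of C1-C3 would be only partly repaid at the saddle point by the new bond to the methyl carbon and by the incipient double bond. The amino group and the carbonyl group were expected to help, but the forecaster thought that their help would take only a small amount off the barrier. A very costly step was therefore expected. Both breaking bonds were expected to be clearly stretched at the saddle point, with C1-C3 guessed the longer of the two. The forecaster judged the reaction to be roughly thermoneutral, so it expected a central transition state.

Now the geometry. The calculation gives 1.93 Å for C9-C3 and 1.65 Å for C1-C3 and 2.29 Å for C5-C9 at the transition state. For the two breaking bonds, C5-C9 at the transition state, 2.29 Å, is longer than C1-C3, 1.65 Å. A word on terms comes next: by bond order is meant the Wiberg bond order in the IAO basis, by charge the IAO charge, at B3LYP-D3(BJ)/def2-SVP on the data set's geometries. On how far each of the breaking bonds has changed: C1-C3 has made 25% of its change in bond order at the transition state, and C5-C9 has made 71% of its change in bond order. For the forming bond, C9-C3 has made 53% of its change in bond order. Over all three, the three forming and breaking bonds have made 50% of their change in bond order on average. The calculation also gives a bond order of 1.11 for C1-C5 and a synchronicity of 0.75 at the transition state. The methyl carbon appears as C9 with a charge of -0.46 e at the transition state, next to C3 with a charge of 0.21 e.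

Then the energies, with their convention stated once: unless something else is named, an energy here is an electronic energy at B3LYP-D3/TZVP in the gas phase, and a barrier is counted from the reactant as the data set optimised it on its own. The RGD1 data set reports no path followed from this saddle point at a DFT level; it assigned the saddle point to this reaction with a trained classifier; the energies, at B3LYP-D3/TZVP, are the set's own, and the bond orders and charges are ours, at B3LYP-D3(BJ)/def2-SVP on the set's geometries. The calculation gives an 84.2 kcal/mol barrier in electronic energy at B3LYP-D3/TZVP in the gas phase (above the reactant as the data set optimised it on its own). For the two sides it gives a reaction energy in electronic energy at B3LYP-D3/TZVP in the gas phase (between the molecules of the two sides, each as the data set optimised it on its own) that comes to 16.5 kcal/mol. At this level, with the products taken separately, the calculation puts the reaction further uphill than the forecaster's guess of roughly thermoneutral. For the back reaction it gives a 67.8 kcal/mol reverse barrier in electronic energy at B3LYP-D3/TZVP in the gas phase (above the separate products, each as the data set optimised it on its own).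

The verdicts, item by item. On the barrier: the blind forecast of 80.0 kcal/mol for the barrier in electronic energy at B3LYP-D3/TZVP in the gas phase (above the reactant as the data set optimised it on its own) lies 4.2 kcal/mol under the calculated value. On the bond to the aldehyde carbon: the blind forecast of 2.15 Å for C1-C3 at the transition state is 0.50 Å longer than the calculated value. On the bond to the methyl carbon: the forecast of 2.05 Å for C5-C9 is 0.24 Å shorter than the calculated value. On the position of the saddle point: the blind forecast that the transition state would be central holds: the saddle point is central.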